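The ethyl member, drawn with its atom labels: `CC[C@@]1(C(=O)OC)C[C@@H:2]2[CH:1]=[CH:3][C@H:4]1[N:7]=[N:9]2>>CC[C@@]1(C(=O)OC)C[CH:2]=[CH:1][CH:3]=[CH:4]1.[N:9]#[N:7]`. The drawing shows a six-membered carbon ring bridged by a nitrogen-nitrogen double bond. Hydrogen is the only group on C1, C2, C3 and C4. Beside C4 stands a quaternary ring carbon that bears the ester group and the ethyl group, and beside C2 stands a ring methylene. C2-N9 and N7-C4 break, and dinitrogen leaves. C2-C1 and C4-C3 rise to double bonds and N7-N9 to a triple bond, while C3-C1 drops to a single bond.

The methoxymethyl member, `COC[C@@]1(C(=O)OC)C[C@@H:2]2[CH:1]=[CH:3][C@H:4]1[N:7]=[N:9]2`, carries methoxymethyl in place of ethyl on that quaternary carbon. The change therefore sits next to a reacting atom, on the neighbour of C4, and on no reacting atom itself.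

How far should such a change reach? The forecaster reasoned that neither group could conjugate with the developing diene. It thought the methoxymethyl group should be slightly more electron-withdrawing than ethyl, and that a saturated carbon would dilute the effect. It expected the ether oxygen to offer a faint contact to N7 that would be lost on the way to the transition state. Both influences would nudge the barrier up. The forecaster reasoned that the flexible methoxymethyl group could also gain slightly as the ring relaxed, which would pull the other way. The forecaster concluded that these opposed influences would leave the two barriers about the same, and that only a narrow gap would separate them.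

Barriers are counted from the reactant at its lowest located minimum; unless something else is named they are given in electronic energy, in the gas phase, at ωB97M-V/def2-TZVP//B3LYP-D3(BJ)/def2-SVP. The blind forecast that the two barriers would come out about the same does not hold: the barrier in electronic energy above the reactant at its lowest located minimum at ωB97M-V/def2-TZVP//B3LYP-D3(BJ)/def2-SVP in the gas phase for the methoxymethyl member, 12.4 kcal/mol, is higher than that for the ethyl member, 10.5 kcal/mol.

Now the gap itself. In the calculation, the barrier in electronic energy above the reactant at its lowest located minimum at ωB97M-V/def2-TZVP//B3LYP-D3(BJ)/def2-SVP in the gas phase of the methoxymethyl member lies 1.9 kcal/mol above that of the ethyl member. The blind forecast of 0.5 kcal/mol for the gap between the two barriers in electronic energy above the reactant at its lowest located minimum at ωB97M-V/def2-TZVP//B3LYP-D3(BJ)/def2-SVP in the gas phase came out 1.4 kcal/mol too small.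

What do the breaking bonds do at each transition state? Bond orders are Wiberg bond orders in the IAO basis, at B3LYP-D3(BJ)/def2-SVP. N7-C4 stands next to the carbon with the changed group, and C2-N9 lies at the other end of the nitrogen bridge. Start with the ethyl member: C2-N9 at the transition state of the ethyl member, 1.83 Å, and N7-C4, 1.82 Å, are about the same, and at the transition state of the ethyl member, C2-N9 and N7-C4 are about equally far along. Turning to the methoxymethyl member, C2-N9 at the transition state of the methoxymethyl member, 1.81 Å, and N7-C4, 1.83 Å, are about the same, and N7-C4 and C2-N9 are about equally far along at the transition state of the methoxymethyl member.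

Side by side, the two members are about the same in the C2-N9 distance, the N7-C4 distance, the mean share of their change in bond order that the two breaking bonds have made and the synchronicity, all at the transition state. As for the place on the path, the transition state is early in both members.

Where does the step end? For the ethyl member it ends in `CC[C@]1(C(=O)OC)C=CC=CC1` and `N#N`. The reaction energy in electronic energy between the separate, relaxed molecules of the two sides at ωB97M-V/def2-TZVP//B3LYP-D3(BJ)/def2-SVP in the gas phase for the ethyl member, -36.9 kcal/mol, and that for the methoxymethyl member, -37.9 kcal/mol, are about the same.

Finally, the same pair of barriers again: the barrier in electronic energy above the reactant at its lowest located minimum at B3LYP-D3(BJ)/def2-SVP in the gas phase for the methoxymethyl member, 8.3 kcal/mol, is higher than that for the ethyl member, 7.1 kcal/mol.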